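Let us start where the forecaster started. It sees the structures, the bonds that change, the level, the medium and what is asked; it sees no number of the calculation. So we write on the board what it has in front of it: `O=c1o[c:6](C(F)(F)F)[cH:7][cH:5][cH:1]1.CS[C:8]#[CH:2]>>CS[C:8]1=[CH:2][C@@H:1]2C(=O)O[C@@:6]1(C(F)(F)F)[CH:7]=[CH:5]2`. As drawn, from left to right, this step is a Diels-Alder reaction of a 2-pyrone with an alkyne. Partner A is `O=c1[cH:1][cH:5][cH:7][c:6](C(F)(F)F)o1`, which bears C1, C5, C6 and C7, and partner B is `[CH:2]#[C:8]SC`, which bears C2 and C8.

Let us read the drawing slowly before we say anything else. Two bonds form, C1-C2 and C6-C8. C1 sits next to the ring carbonyl carbon. C6 carries the trifluoromethyl group and is joined to the ring oxygen. C8 carries the methylthio group, and C2 is the terminal alkyne carbon with its hydrogen. In the drawn product, C5-C7 is a double bond, C1-C5 and C7-C6 are single bonds, and C2-C8 is a double bond.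

Now for the forecaster's line of thought. The forecaster reasoned that the ring carbonyl and the trifluoromethyl group would pull density out of partner A, and that the methylthio group would make C2 the more nucleophilic alkyne end. The forecaster expected C2 to reach for C1, mistaking C1 for the most electrophilic terminus, which in such a pyrone is C6, at the far end of the diene from the carbonyl. It reasoned that C1-C2 would be the shorter forming bond at the transition state. It also reasoned that C6-C8 would stay longer, since that bond would join two substituted carbons and, on that view of C1, would have the weaker electronic match. The forecaster judged that the polarity match should ease the barrier, but that an alkyne should be a poorer partner than an alkene. It also expected the ring to give up some of its stabilisation on the way up. The forecaster concluded that the transition state would be central, neither clearly early nor late.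

Now we turn to the calculation, and we begin with the shape of the path. The path has a single stage. The optimised saddle point has a C1-C2 distance of 2.14 Å at the transition state. The forecast of 2.12 Å for C1-C2 was 0.02 Å too short, which counts as a hit. At the other end of the alkyne the structure has a C6-C8 distance of 2.38 Å. The forecast of 2.48 Å for C6-C8 was 0.10 Å too long, which counts as a hit. For scale, the product end of the path has a C1-C2 distance of 1.53 Å at the product end of the path and a C6-C8 distance of 1.54 Å.

Distances alone leave us wanting the electron count in each bond. Charges are IAO charges and bond orders are Wiberg bond orders in the IAO basis, at B3LYP-D3(BJ)/def2-SVP. The forming bonds come out with C1-C2 with a bond order of 0.36 at the transition state and C6-C8 with a bond order of 0.27. Around the ring the same structure carries C5-C7 with a bond order of 1.44, C1-C5 with a bond order of 1.38 and C7-C6 with a bond order of 1.39, while the alkyne unit has C2-C8 with a bond order of 2.35.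

How far along the path does that place the saddle point? C1-C2 has made 37% of its change in bond order, and C6-C8 has made 28% of its change in bond order. The two forming bonds have made 33% of their change in bond order on average, with a synchronicity of 0.87 at the transition state. The blind forecast that the transition state would be central does not hold: the saddle point is early.

Before the energies, we put the frontier orbitals on the board. Partner A has the HOMO of partner A at -7.3 eV at B3LYP-D3(BJ)/def2-SVP and the LUMO of partner A at -2.5 eV at B3LYP-D3(BJ)/def2-SVP. Partner B has the HOMO of partner B at -6.2 eV at B3LYP-D3(BJ)/def2-SVP and the LUMO of partner B at -0.1 eV at B3LYP-D3(BJ)/def2-SVP. Pairing them across the two molecules, the gap from the HOMO of partner A to the LUMO of partner B at B3LYP-D3(BJ)/def2-SVP, 7.1 eV, is larger than the gap from the HOMO of partner B to the LUMO of partner A at B3LYP-D3(BJ)/def2-SVP, 3.7 eV.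

That leaves the energies. Barriers are counted from the separated molecules; unless something else is named they are given in electronic energy, in the gas phase, at ωB97M-V/def2-TZVP//B3LYP-D3(BJ)/def2-SVP. Across the whole step the calculation arrives at a reaction energy in electronic energy between the separate, relaxed molecules of the two sides at ωB97M-V/def2-TZVP//B3LYP-D3(BJ)/def2-SVP in the gas phase that comes to -41.0 kcal/mol. What does the saddle point cost, and who pays? Splitting it into distortion and interaction, the 18.2 kcal/mol of electronic energy to distort partner A, the 15.1 kcal/mol of electronic energy to distort partner B and the electronic interaction energy of -15.8 kcal/mol between them add up to the barrier of 17.5 kcal/mol in electronic energy above the separated molecules at B3LYP-D3(BJ)/def2-SVP in the gas phase. The last figure on our board is a barrier of 22.4 kcal/mol in electronic energy above the separated molecules at ωB97M-V/def2-TZVP//B3LYP-D3(BJ)/def2-SVP in the gas phase. The blind forecast of 24.0 kcal/mol for the barrier in electronic energy above the separated molecules at ωB97M-V/def2-TZVP//B3LYP-D3(BJ)/def2-SVP in the gas phase was 1.6 kcal/mol too high, which counts as a hit.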